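`[H]/N=[CH:1]\[C:5](C)(C)[C:6](=O)[OH:9]`

Let us start with what sits around the reacting atoms. C5 is a quaternary carbon: it carries two methyl groups, and its other two neighbours are C1 and C6. C1 is the imine carbon, with its one hydrogen and a double bond to a nitrogen that carries a hydrogen of its own. C6 is the carbon of the carboxylic acid group, with a carbonyl oxygen and the hydroxyl oxygen O9. So C1 and O9 stand at the two ends of a chain that runs C1, C5, C6, O9.

Here is the step on the board: `[H]/N=[CH:1]\[C:5](C)(C)[C:6](=O)[OH:9]>>C[C:5](C)=[C:6]=O.[H]/N=[CH:1]\[OH:9]`.

We read the changes off the two sides. C1-O9 forms, C5-C1 breaks, C6-O9 breaks, and C5-C6 rises to a double bond. The two methyl groups stay on C5, which ends up in dimethylketene, and O9 with its hydrogen ends up on C1 in the other product. At the saddle point the reacting atoms form a ring of four atoms, C1, C5, C6 and O9.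

The saddle point and the minima on both sides are optimised at B3LYP-D3(BJ)/def2-SVP, and every other level we use is a single point on those geometries. That leaves us three questions. How high is the barrier at each level? What does the reaction energy come to? How far does each level stand from the geometry's own?

Unless something else is named, an energy here is an electronic energy at B3LYP-D3(BJ)/def2-SVP in the gas phase, and a barrier is counted from the minimum at the reactant end of the path. For this step the calculation has a barrier of 78.4 kcal/mol in electronic energy above the minimum at the reactant end of the path at B3LYP-D3(BJ)/def2-SVP in the gas phase. Beside it we find a barrier of 78.4 kcal/mol in electronic energy above the minimum at the reactant end of the path at B3LYP/def2-SVP//B3LYP-D3(BJ)/def2-SVP in the gas phase. Next come the two levels that share a basis set. The first of them gives a barrier of 82.1 kcal/mol in electronic energy above the minimum at the reactant end of the path at M06-2X/def2-TZVP//B3LYP-D3(BJ)/def2-SVP in the gas phase. The other one gives a barrier of 82.8 kcal/mol in electronic energy above the minimum at the reactant end of the path at ωB97M-V/def2-TZVP//B3LYP-D3(BJ)/def2-SVP in the gas phase.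

Now the other end of the path, with the two products on the board. The geometry's own level has a 29.8 kcal/mol reaction energy in electronic energy between the minima at the two ends of the path at B3LYP-D3(BJ)/def2-SVP in the gas phase. Next in the same order stands a 26.9 kcal/mol reaction energy in electronic energy between the minima at the two ends of the path at B3LYP/def2-SVP//B3LYP-D3(BJ)/def2-SVP in the gas phase. After it comes a 30.3 kcal/mol reaction energy in electronic energy between the minima at the two ends of the path at M06-2X/def2-TZVP//B3LYP-D3(BJ)/def2-SVP in the gas phase. The last of the four is a 31.7 kcal/mol reaction energy in electronic energy between the minima at the two ends of the path at ωB97M-V/def2-TZVP//B3LYP-D3(BJ)/def2-SVP in the gas phase.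

Back to the barrier, and to the distance of each level from the geometry's own, in the same order. At B3LYP-D3(BJ)/def2-SVP, in electronic energy, the D3(BJ) dispersion term moves the barrier, counted from the minimum at the reactant end of the path, by 0.0 kcal/mol, which counts as about the same. We take the two levels that share a basis set in turn. In electronic energy in the gas phase, the change from B3LYP-D3(BJ)/def2-SVP to M06-2X/def2-TZVP//B3LYP-D3(BJ)/def2-SVP raises the barrier, counted from the minimum at the reactant end of the path, by 3.7 kcal/mol. For the remaining level, in electronic energy in the gas phase, the change from B3LYP-D3(BJ)/def2-SVP to ωB97M-V/def2-TZVP//B3LYP-D3(BJ)/def2-SVP raises the barrier, counted from the minimum at the reactant end of the path, by 4.4 kcal/mol.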